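Look at what sits on the reacting atoms in this drawing: `C=[C:8](C)[CH:2](N)[NH:1][NH2:9]>>[H]/[N:9]=[NH+:1]/[CH-:2]N.C=[CH:8]C`. In this step a carbon-hydrogen bond forms, a carbon-carbon bond breaks, a hydrogen-nitrogen bond breaks and a nitrogen-nitrogen single bond becomes a double bond; the steps of its class, steps that start from one molecule, taken from a public data set and computed anew, all share this pattern of bonds between the same elements. Membership goes by the changing bonds and by which of them share an atom, not by what else the molecule bears; the largest member has 10 non-hydrogen atoms. What do you find on the reactant, `C=[C:8](C)[CH:2](N)[NH:1][NH2:9]`? C2 is a carbon with two nitrogens on it: it bears an amino group and N1, besides one hydrogen and C8. And C8? It is an alkene carbon, with a methyl group and a double bond to a methylene end. N1 bears one hydrogen and is joined to N9, and N9 ends the chain with two hydrogens, one of them H9. Which bonds must change? The N9-H9 bond breaks and the C8-H9 bond forms, while the C2-C8 bond breaks and the reactant comes apart into two molecules. At the saddle point C8, C2, N1, N9 and H9 form a ring of five atoms. What comes out? One product is propene, `C=[CH:8]C`, where C8 now bears the former H9 in place of C2. The other is `[H]/[N:9]=[NH+:1]/[CH-:2]N`, with a new double bond N1-N9: N9 now bears one hydrogen, N1 carries a formal positive charge, and C2 carries a formal negative charge. Both barriers are electronic energies in the gas phase, counted from the minimum at the reactant end of the path, on geometries from B3LYP-D3(BJ)/def2-SVP. +9.6 kcal/mol: by so much this step's barrier moves from B3LYP-D3(BJ)/def2-SVP, 54.6 kcal/mol, to ωB97M-V/def2-TZVP, 64.2 kcal/mol. The 57 steps of its class computed alike show +7.3 kcal/mol in the median for that change, eight of ten between +5.9 kcal/mol and +8.8 kcal/mol: this step lies over the upper end of that span. A next step of this class computed alike: its barrier at B3LYP-D3(BJ)/def2-SVP plus the class's median, give or take 1.5 kcal/mol, is what to expect at ωB97M-V/def2-TZVP: it held in eight of ten or more of these steps. With nothing added this step's barriers at B3LYP-D3(BJ)/def2-SVP and at ωB97M-V/def2-TZVP lie 9.6 kcal/mol apart; the sum with the median, 61.9 kcal/mol, is 2.3 kcal/mol off, outside the allowance. This step is one of the 57 steps counted.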